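On the ring of `O=c1o[cH:7][c:9](-c2ccccc2)[cH:5][cH:1]1`, C7 carries the ring oxygen, C1 stands next to the carbonyl carbon, and C9, bonded to C7 and C5, bears the phenyl group. The partner `[CH:8]#[CH:6]` has one hydrogen each on C8 and C6 and no other group. The reaction as drawn is `O=c1o[cH:7][c:9](-c2ccccc2)[cH:5][cH:1]1.[CH:8]#[CH:6]>>O=C1O[C@H:7]2[C:9](c3ccccc3)=[CH:5][C@@H:1]1[CH:8]=[CH:6]2`. The step drawn here, read from left to right, is a Diels-Alder reaction of a 2-pyrone with an alkyne.

What must change can be read off the drawing. Two bonds form, C1-C8 and C7-C6, and they join the two molecules into one. C5-C9 rises to a double bond, and C1-C5 and C9-C7 drop to a single bond. C8-C6 stands as a double bond in the product.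

The forecaster reasoned that the barrier would depend on two things: an alkyne with no activating group and a ring that had to give up its delocalization. It expected the transition state to be central. The forecaster mistakenly thought C7 would be the better nucleophile next to the ring oxygen, and that C1 would be the poorer one next to the carbonyl, whereas in this pyrone C1 is the more nucleophilic end of the diene. It expected C7-C6 to form earlier than C1-C8. The forecaster concluded that a single transition state should lead on to the product with no intermediate, so the path should run in one stage.

Now the calculation takes over. Unless something else is named, an energy here is an electronic energy at B3LYP-D3(BJ)/def2-SVP in the gas phase, and a barrier is counted from the complex of the two partners. For the bonds, the charges are IAO charges and the bond orders are of Wiberg's kind, in the IAO basis. The bonds to look at are C1-C8 and C7-C6. 2% into the stretch of the path in which the bonds change, the electronic energy at B3LYP-D3(BJ)/def2-SVP in the gas phase stands at 10.8 kcal/mol above the complex of the two partners; C1-C8 is 2.67 Å long (bond order 0.05), C7-C6 is 2.58 Å long (0.06).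

Where does the transition state lie? The transition state lies at 40% of the stretch of the path in which the bonds change. The blind forecast that the transition state would be central does not hold: the two forming bonds have made 33% of their change in bond order at the transition state, on average: by that measure (under 40% early, over 60% late) it is early; where it lies on the way, in per cent of the stretch, is another measure.

How high does it stand? The calculation gives a 25.2 kcal/mol barrier in electronic energy above the complex of the two partners at ωB97M-V/def2-TZVP//B3LYP-D3(BJ)/def2-SVP in the gas phase. The path itself shows a 22.3 kcal/mol barrier in electronic energy above the complex of the two partners at B3LYP-D3(BJ)/def2-SVP in the gas phase. The blind forecast of 30.0 kcal/mol for the barrier in electronic energy above the complex of the two partners at B3LYP-D3(BJ)/def2-SVP in the gas phase lies 7.7 kcal/mol over the calculated value.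

Do the two new bonds change together or one after the other? C7-C6 is half changed at 48% of the stretch of the path in which the bonds change, and C1-C8 is half changed at 54% of that stretch. The blind forecast that C7-C6 would change before C1-C8 along the path has the numbers leaning its way: they put C7-C6 ahead, though not by enough on every measure for a firm call.

In how many stages does the path run? The forecast that the path would run in one stage holds: the path runs in one stage.

The same two bonds, C1-C8 and C7-C6, are the ones to read once more. 96% into the stretch of the path in which the bonds change, the electronic energy at B3LYP-D3(BJ)/def2-SVP in the gas phase stands at 23.7 kcal/mol below the complex of the two partners; C1-C8 is 1.71 Å long (bond order 0.90), C7-C6 is 1.59 Å long (0.95). At 96% of that stretch the path is not yet at its end: the energy there lies 11.9 kcal/mol above the minimum at the product end of the path. The step has a reaction energy in electronic energy between the minima at the two ends of the path at B3LYP-D3(BJ)/def2-SVP in the gas phase that comes to -35.6 kcal/mol.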